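`Cl[C:3]1=[C:4](Oc2ccccc2)[C@@H:2]2CC[C@H:1]1[C:6]2=[O:5]`

The bonds that have to break are C1-C6 and C2-C6, the two links of the carbonyl carbon C6 to the ring, and no atoms that were apart have to join: `Cl[C:3]1=[C:4](Oc2ccccc2)[C@@H:2]2CC[C@H:1]1[C:6]2=[O:5]>>[O+:5]#[C-:6].Cl[C:3]1=[CH:1]CC[CH:2]=[C:4]1Oc1ccccc1`. As drawn, from left to right, this step is a cheletropic loss of carbon monoxide from a cyclic ketone to a diene.

The reactant is bicyclic: a six-membered carbon ring is spanned by a one-carbon carbonyl bridge. That bridge is C6, with its oxygen O5, and it stands between C1 and C2. C3 bears the chlorine, C4 bears the phenoxy group, and these two carbons are joined by a double bond. C1 is bonded to C3, C2 is bonded to C4, and a chain of two methylene carbons also links C1 and C2. With C6 gone, the bonding in the ring has to change. C1-C3 rises to a double bond. C4-C2 rises to a double bond. C3-C4 drops to a single bond. C6-O5 rises to a triple bond as C6 and O5 leave as the separate molecule `[C-]#[O+]`, and the ring remains as `ClC1=CCCC=C1Oc1ccccc1`.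

The saddle point between these two sides was located at B3LYP-D3(BJ)/def2-SVP, and the minima on both sides were optimised at that level as well, in the gas phase. Every other level is a single point on those structures. How high is the barrier at the level of the geometries? What barrier does each single point give? What reaction energy goes with each level? And by how much does each barrier differ from the one at the level of the geometries?

For the energies that come next, unless something else is named, an energy here is an electronic energy at B3LYP-D3(BJ)/def2-SVP in the gas phase and a barrier is counted from the reactant at its lowest located minimum. For the breaking of both bonds to C6, the calculation finds a barrier that comes to 34.2 kcal/mol in electronic energy above the reactant at its lowest located minimum at B3LYP-D3(BJ)/def2-SVP in the gas phase. The first single point yields a barrier that comes to 34.2 kcal/mol in electronic energy above the reactant at its lowest located minimum at B3LYP/def2-SVP//B3LYP-D3(BJ)/def2-SVP in the gas phase. The second brings a barrier that comes to 41.8 kcal/mol in electronic energy above the reactant at its lowest located minimum at ωB97X-D/def2-SVP//B3LYP-D3(BJ)/def2-SVP in the gas phase. The third brings a barrier that comes to 36.9 kcal/mol in electronic energy above the reactant at its lowest located minimum at ωB97M-V/def2-TZVP//B3LYP-D3(BJ)/def2-SVP in the gas phase.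

Now the other end of the path, the ketone set against its two separate products. The level of the geometries yields a 10.8 kcal/mol reaction energy in electronic energy between the separate, relaxed molecules of the two sides at B3LYP-D3(BJ)/def2-SVP in the gas phase. The first single point comes to a 5.8 kcal/mol reaction energy in electronic energy between the separate, relaxed molecules of the two sides at B3LYP/def2-SVP//B3LYP-D3(BJ)/def2-SVP in the gas phase. The second comes to a 13.9 kcal/mol reaction energy in electronic energy between the separate, relaxed molecules of the two sides at ωB97X-D/def2-SVP//B3LYP-D3(BJ)/def2-SVP in the gas phase. The third comes to a 6.5 kcal/mol reaction energy in electronic energy between the separate, relaxed molecules of the two sides at ωB97M-V/def2-TZVP//B3LYP-D3(BJ)/def2-SVP in the gas phase.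

There remain the differences between the barriers. Taking the dispersion term on its own, at B3LYP-D3(BJ)/def2-SVP, in electronic energy, the D3(BJ) dispersion term moves the barrier, counted from the reactant at its lowest located minimum, by 0.0 kcal/mol: the two values count as about the same. Turning to the second single point, set against B3LYP-D3(BJ)/def2-SVP, ωB97X-D/def2-SVP//B3LYP-D3(BJ)/def2-SVP raises the barrier, counted from the reactant at its lowest located minimum, by 7.6 kcal/mol; both barriers are in electronic energy in the gas phase. And for the third single point, set against B3LYP-D3(BJ)/def2-SVP, ωB97M-V/def2-TZVP//B3LYP-D3(BJ)/def2-SVP raises the barrier, counted from the reactant at its lowest located minimum, by 2.7 kcal/mol; both barriers are in electronic energy in the gas phase.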